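`O=[C:2]1[CH2:7]/[C:5](=C\c2ccccn2)[O:6]1`

A: Start with the ring as drawn. C2 carries the carbonyl oxygen and is bonded to C7, a methylene carbon, and to the ring oxygen O6. C5 completes the four-membered ring, bonded to both O6 and C7. Outside the ring, C5 has a double bond to a carbon that bears a pyridine ring, attached at the position next to the ring nitrogen.

B: And the step itself?

A: It runs `O=[C:2]1[CH2:7]/[C:5](=C\c2ccccn2)[O:6]1>>O=[C:2]=[O:6].C(c1ccccn1)=[C:5]=[CH2:7]`.

A: The step drawn here, read from left to right, is a loss of carbon dioxide from a 4-alkylidene beta-lactone to an allene.

B: Which bonds change?

A: C7-C2 and O6-C5 break. C7-C5 rises to a double bond, and C2-O6 rises to a double bond. C2 departs with O6 and its carbonyl oxygen as carbon dioxide, while C5 and C7 stay in the allene.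

B: Where do the structures come from?

A: The saddle point and the minima on both sides were optimised at B3LYP-D3(BJ)/def2-SVP in the gas phase. Every other level is a single point on those geometries.

B: With only the drawing, what stays open?

A: How high is the saddle point above the reactant? How much does that number depend on the level? Where do the separated products lie relative to the reactant?

B: Take the dependence on the level. What does each change of level do?

A: Energies are given in electronic energy at B3LYP-D3(BJ)/def2-SVP in the gas phase, unless something else is named, and a barrier is counted from the reactant at its lowest located minimum. Start with the basis set: in electronic energy in the gas phase, the change from B3LYP-D3(BJ)/def2-SVP to B3LYP-D3(BJ)/6-31G(d)//B3LYP-D3(BJ)/def2-SVP lowers the barrier, counted from the reactant at its lowest located minimum, by 1.5 kcal/mol.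

B: And the levels that differ in both functional and basis set?

A: Taking the next one, in electronic energy in the gas phase, the change from B3LYP-D3(BJ)/def2-SVP to M06-2X/def2-TZVP//B3LYP-D3(BJ)/def2-SVP raises the barrier, counted from the reactant at its lowest located minimum, by 4.2 kcal/mol. Then, in electronic energy in the gas phase, the change from B3LYP-D3(BJ)/def2-SVP to PBE0-D3(BJ)/def2-TZVP//B3LYP-D3(BJ)/def2-SVP raises the barrier, counted from the reactant at its lowest located minimum, by 1.7 kcal/mol. Finally, in electronic energy in the gas phase, the change from B3LYP-D3(BJ)/def2-SVP to ωB97M-V/def2-TZVP//B3LYP-D3(BJ)/def2-SVP raises the barrier, counted from the reactant at its lowest located minimum, by 2.8 kcal/mol.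

B: Those are differences. What are the barriers themselves?

A: Keeping the structures of the saddle point and of the minima on both sides as B3LYP-D3(BJ)/def2-SVP gave them, the barrier in electronic energy above the reactant at its lowest located minimum in the gas phase is 51.8 kcal/mol at B3LYP-D3(BJ)/def2-SVP, 50.3 kcal/mol at B3LYP-D3(BJ)/6-31G(d), 56.0 kcal/mol at M06-2X/def2-TZVP, 53.5 kcal/mol at PBE0-D3(BJ)/def2-TZVP and 54.6 kcal/mol at ωB97M-V/def2-TZVP.

B: And the two sides of the step, taken apart?

A: The step carries a reaction energy in electronic energy between the separate, relaxed molecules of the two sides at B3LYP-D3(BJ)/def2-SVP in the gas phase that comes to 3.6 kcal/mol. Beside it stands a reaction energy in electronic energy between the separate, relaxed molecules of the two sides at B3LYP-D3(BJ)/6-31G(d)//B3LYP-D3(BJ)/def2-SVP in the gas phase that comes to 4.7 kcal/mol. The calculation also gives a reaction energy in electronic energy between the separate, relaxed molecules of the two sides at M06-2X/def2-TZVP//B3LYP-D3(BJ)/def2-SVP in the gas phase that comes to 1.8 kcal/mol, and then a reaction energy in electronic energy between the separate, relaxed molecules of the two sides at PBE0-D3(BJ)/def2-TZVP//B3LYP-D3(BJ)/def2-SVP in the gas phase that comes to 6.1 kcal/mol. The list closes with a reaction energy in electronic energy between the separate, relaxed molecules of the two sides at ωB97M-V/def2-TZVP//B3LYP-D3(BJ)/def2-SVP in the gas phase that comes to 3.2 kcal/mol.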